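`c1ccc(/[C:3](=[CH:8]\COC[CH:4]=[CH2:5])[CH:9]=[CH2:7])nc1`

A pyridyl group sits on C3, the carbon double-bonded to C8 and single-bonded to C9. C9 carries the terminal double bond to C7, so C8, C3, C9 and C7 make up a diene with the pyridyl group on an inner carbon. C8 bears a methylene group, and from it an ether oxygen and a second methylene group lead to C4, which is double-bonded to the terminal carbon C5. The step as drawn is `c1ccc(/[C:3](=[CH:8]\COC[CH:4]=[CH2:5])[CH:9]=[CH2:7])nc1>>c1ccc([C:3]2=[CH:9][CH2:7][CH2:5][C@H:4]3COC[C@@H:8]32)nc1`. The step drawn here, read from left to right, is an intramolecular Diels-Alder reaction. Two bonds form: C8-C4 closes and C7-C5 closes. C3-C9 rises to a double bond. C8-C3 drops to a single bond, C9-C7 drops to a single bond and C4-C5 drops to a single bond. The product holds a six-membered carbocycle fused to a five-membered ring that contains the oxygen.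

The forecaster reasoned that the unactivated alkene and the twisting of the tether would hold the barrier up. It reasoned that the short tether would keep C8 and C4 close, so C8-C4 should change before C7-C5. The forecaster argued that the pyridyl group on C3 should make the C7 end less nucleophilic, and that this would reinforce the same sequence. The transition state was expected to be central, with both new bonds partly formed. Both bonds should close through a single saddle with no intermediate, so the path would run in one stage.

Unless something else is named, an energy here is an electronic energy at B3LYP-D3(BJ)/def2-SVP in the gas phase and a barrier is counted from the minimum at the reactant end of the path. Throughout, the bond orders are of Wiberg's kind, in the IAO basis. Attention goes to the carbon pairs C8, C4 and C7, C5: 26% of the way along the stretch of the path in which the bonds change, the electronic energy at B3LYP-D3(BJ)/def2-SVP in the gas phase lies 14.4 kcal/mol above the minimum at the reactant end of the path; C8-C4 measures 2.42 Å (bond order 0.13), C7-C5 measures 2.59 Å (0.12). Where does the transition state lie? The transition state is reached at 48% of the stretch of the path in which the bonds change. The blind forecast that the transition state would be central does not hold: at the transition state the two forming bonds stand, on average, at 34% of their change in bond order; under 40% counts as early and over 60% as late, so it is early; the per cent of the stretch measures something else, the place on the way. The calculation puts the climb at a barrier of 23.9 kcal/mol in electronic energy above the minimum at the reactant end of the path at ωB97M-V/def2-TZVP//B3LYP-D3(BJ)/def2-SVP in the gas phase. Its companion is a barrier of 18.4 kcal/mol in electronic energy above the minimum at the reactant end of the path at B3LYP-D3(BJ)/def2-SVP in the gas phase. The blind forecast of 25.0 kcal/mol for the barrier in electronic energy above the minimum at the reactant end of the path at B3LYP-D3(BJ)/def2-SVP in the gas phase lies 6.6 kcal/mol over the calculated value.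

How do C8-C4 and C7-C5 run along the path? C8-C4 has made half of its change by 57% of the stretch of the path in which the bonds change, and C7-C5 has made half of its change by 58% of that stretch. The blind forecast that C8-C4 would change before C7-C5 along the path stays open: the calculation does not settle it. The forecast that the path would run in one stage holds: along the path the bonds change in one stage. Beyond the saddle, the four carbons C8, C4, C7 and C5 come back into view: 75% of the way along the stretch of the path in which the bonds change, the electronic energy at B3LYP-D3(BJ)/def2-SVP in the gas phase lies 3.5 kcal/mol above the minimum at the reactant end of the path; C8-C4 measures 1.89 Å (bond order 0.75), C7-C5 measures 1.98 Å (0.78). From the point at 75% of that stretch the energy has 42.1 kcal/mol yet to fall to the minimum at the product end of the path. The step carries a -38.6 kcal/mol reaction energy in electronic energy between the minima at the two ends of the path at B3LYP-D3(BJ)/def2-SVP in the gas phase.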